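The forecaster thought first of a shift inside one molecule: in `CS[C:7]([CH2:8][O:2][CH:6]=[CH2:4])=[CH2:9]` an allyl piece and a vinyl piece hang on the same oxygen, and six atoms should be able to close into a cycle. What can be read off the drawing without any calculation? O2 is bonded to C8 and to C6. C8 leads to C7, which carries the methylthio group, and C7 is doubly bonded to C9. On the other side C6 is doubly bonded to C4. In the product `CS[C:7](=[CH2:8])[CH2:9][CH2:4][CH:6]=[O:2]` the bond O2-C8 is lost and C4-C9 is a new bond. C6-O2 rises to a double bond, as does C8-C7. C4-C6 drops to a single bond, and C7-C9 drops to a single bond.

How high would the climb be? The forecaster reasoned that the sulfur group on C7 sits at a spectator position and should help only slightly. It reasoned that the boat arrangement of the six reacting atoms should cost extra over a chair, since the two fragments would eclipse each other, and that this should push the barrier up accordingly. For the geometry, the forecaster expected a stretched carbon-oxygen bond and a forming carbon-carbon bond that would be the longer of the two. On the position of the saddle point, the forecaster argued that the exchange of bond types should release energy, yet that bond reorganisation would be nearly synchronous. Its guess was a central transition state.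

What has to be known first is the geometry at the saddle point, where the reacting atoms form a ring of six atoms in the boat shape. For the new carbon-carbon contact, the optimised structure has C4-C9 at 2.39 Å at the transition state, to be set against C4-C9 at 1.54 Å at the product end of the path. The blind forecast of 2.25 Å for C4-C9 at the transition state came out 0.14 Å too short, which counts as a hit. And the bond that opens? It starts with O2-C8 at 1.41 Å at the reactant end of the path, and the saddle point shows O2-C8 at 1.91 Å at the transition state. On that distance, the forecast of 1.97 Å for O2-C8 came out 0.06 Å too long, which counts as a hit.

Lengths alone do not say how much bonding is left, and for that a definition is needed: the charges are IAO charges and the bond orders are of Wiberg's kind, in the IAO basis, at B3LYP-D3(BJ)/def2-SVP. With it, the calculation finds a C4-C9 bond order of 0.30 at the transition state and an O2-C8 bond order of 0.45. Expressed as progress, C4-C9 stands at 30% of its change in bond order, while O2-C8 stands at 52% of its change in bond order. At the transition state, O2-C8 is further along than C4-C9. By this measure, bond reorganisation is less synchronous than the forecaster expected. The four bonds of the ring that only change order can be asked about as well: the saddle point carries a C6-O2 bond order of 1.37 at the transition state and a C8-C7 bond order of 1.34, beside a C4-C6 bond order of 1.54 and a C7-C9 bond order of 1.50. Does oxygen take up charge on the way? The answer is O2 going from O2 with a charge of -0.33 e at the reactant end of the path to O2 with a charge of -0.42 e at the transition state. As a single figure, the two forming and breaking bonds have made 41% of their change in bond order on average. The path has a single stage. Where the saddle point lies on that path: the blind forecast that the transition state would be central holds: the saddle point is central.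

Now the energies, and before any of them the convention: barriers are counted from the minimum at the reactant end of the path; unless something else is named they are given in electronic energy, in the gas phase, at ωB97M-V/def2-TZVP//B3LYP-D3(BJ)/def2-SVP. Is the medium a concern? In the calculation, going from the gas phase to the SMD (solvation model based on density) continuum model of toluene at B3LYP-D3(BJ)/def2-SVP, in electronic energy, moves the barrier, counted from the reactant at its lowest located minimum, by 0.8 kcal/mol, which counts as about the same. For the polar medium, going from the gas phase to the SMD (solvation model based on density) continuum model of acetonitrile at B3LYP-D3(BJ)/def2-SVP, in electronic energy, moves the barrier, counted from the reactant at its lowest located minimum, by 0.8 kcal/mol, which counts as about the same. Between the two ends the path has a reaction energy of -18.8 kcal/mol in electronic energy between the minima at the two ends of the path at ωB97M-V/def2-TZVP//B3LYP-D3(BJ)/def2-SVP in the gas phase. How much does the barrier depend on the functional? One answer is a 30.1 kcal/mol barrier in electronic energy above the minimum at the reactant end of the path at B3LYP-D3(BJ)/def2-SVP in the gas phase. Another is a 31.2 kcal/mol barrier in electronic energy above the minimum at the reactant end of the path at PBE0-D3(BJ)/def2-TZVP//B3LYP-D3(BJ)/def2-SVP in the gas phase. The reference value is a 35.1 kcal/mol barrier in electronic energy above the minimum at the reactant end of the path at ωB97M-V/def2-TZVP//B3LYP-D3(BJ)/def2-SVP in the gas phase. The blind forecast of 35.0 kcal/mol for the barrier in electronic energy above the minimum at the reactant end of the path at ωB97M-V/def2-TZVP//B3LYP-D3(BJ)/def2-SVP in the gas phase came out 0.1 kcal/mol too low, which counts as a hit.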